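Chlorines sit on both flanks of one ring in each of these drawings, and that is where your question begins: which of the pair has the higher barrier? The first is `n1cccc(c1)-c1cc(c2[c:1]([c:8](-[c:9]3[c:6](ccc[c:7]3[Cl:5])[Cl:4])[n+:10](cc2)[O-:2])[n:3]1)-c1ccc(F)cc1Cl`, case A, and the second is `c1(OCCO)ccc(cc1)Cc1[n:13][c:19]2[n:17]([nH:20]c(c-2c(n1)=O)C(C)C)-[c:12]1[c:11](ccc[c:15]1[Cl:14])[Cl:18]`, case B. Behind both geometries and energies stands the neural network potential OrbMol v2. In both, the moving bond leaves a benzene ring at the carbon between those chlorines, C9 in case A and C12 in case B. The other end differs: the bond starts from ring carbon C8 in case A and from ring nitrogen N17 in case B. In each the step is a turn around the bond linking two aromatic rings, through the plane. Begin with case A and read the atoms around its moving bond, the ones the turn carries past each other. Here N3 is bonded to C1 and sits in the second ring of the fused pair, while a pyridine ring and a fluorinated benzene ring hang from that pair further out. Next to the axis of case A, N10 bears an N-oxide oxygen, C1 belongs to a fused ring, C6 bears a chlorine and C7 bears a chlorine. Going through the plane brings N10 of case A past C7 and C1 past C6. The angle between the two ring planes of case A reads 8° at the top of the barrier, against about 80° in the starting form and about 80° in the final form. The potential was trained to match ωB97M-V/def2-TZVPD. Where N10 of case A passes C7, the nearest approach is O2···Cl5 at 2.61 Å. Where C1 of case A passes C6, N3···Cl4 closes to 2.72 Å at the top of the barrier. Gas-phase electronic energy is meant, counted from the starting form. Now the cost, which comes to a barrier of 43.4 kcal/mol for case A. One starting conformer of each molecule was followed. End minus start of case A is 0.2 kcal/mol, too little to call one the lower. Turn now to case B, where N13 is bonded to C19, an isopropyl group sits on the ring carbon bonded to N20, and a benzyl group with a hydroxyethoxy tail sits on the carbon bonded to N13. Around N17-C12 of case B, N20 bears a hydrogen, C19 belongs to a fused ring, C15 bears a chlorine and C11 bears a chlorine. At the top of the barrier C19 of case B faces C15 and N20 faces C11. The twist about N17-C12 of case B moves from about 70° through 18° at the top of the barrier to about 75°. At the top of the barrier, where C19 of case B meets C15, N13···Cl14 is down to 2.79 Å. Where N20 of case B passes C11, H20···Cl18 closes to 2.04 Å at the top of the barrier. The angle N17-C12-C15 of case B goes from 121° in the starting form to 126° at the top of the barrier and to 120° in the final form. The whole passage costs a 27.3 kcal/mol barrier for case B. Each molecule has a single computed transition state here, and others may exist. End minus start of case B comes to 0.6 kcal/mol, and the two count as level. These are different molecules, so a gap in barrier need not come from the axis alone. With that in view, here is the answer to your question. From case B to case A the barrier goes up by 16.1 kcal/mol.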